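`[N:3]1([C@@H:1](c2oc3c(c2)cc(cc3)C(N2CCC(CC2)N2C(=O)OCc3ccccc23)=O)CC[CH2:2]1)[C:6](=[O:5])[CH3:4]`

Look first at the pyrrolidine nitrogen N3, which carries an acetyl group. Its ring neighbours differ: C1 holds a benzofuran, joined through the furan carbon beside the ring oxygen, and C2 is a plain methylene.

`[N:3]1([C@@H:1](c2oc3c(c2)cc(cc3)C(N2CCC(CC2)N2C(=O)OCc3ccccc23)=O)CC[CH2:2]1)[C:6](=[O:5])[CH3:4]`

The moving part is C6-N3, the link between the acetyl carbon and the ring nitrogen. No bond forms or breaks: this is a rotation about the carbon-nitrogen bond in a tertiary amide. Far from it, the benzofuran carries a piperidine amide, and that piperidine holds a cyclic carbamate fused to a benzene ring. Both geometries and energies were produced by the neural network potential OrbMol v2.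

The forecaster read this as a true tertiary amide, its planar form held by donation of the N3 lone pair into the C6-O5 carbonyl, and reasoned that rotation had to break that donation. At the transition state it pictured the acetyl plane standing roughly perpendicular to the ring, with N3 pyramidalized and its lone pair turned away from the carbonyl. It judged that the pyrrolidine ring kept nitrogen well placed for donation, adding some resistance, while the gas phase offered no polar surroundings to favour the charge-separated starting form, which pulled the barrier down. It placed C1 near O5 in the starting form and the methyl C4 facing the unhindered C2, a comfortable arrangement. It thought the benzofuran crowded the twisted acetyl a little at the transition state, but that pyramidal nitrogen relieved this, leaving little net change. It set the distant piperidine amide and the cyclic carbamate aside as spectators. It then committed to a barrier and to a C6-N3 bond stretched toward a plain single bond between trigonal carbon and amine nitrogen.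

In the form it leaves C1 stands on the side of O5, and in the form it reaches C2 does. The torsion angle O5-C6-N3-C2 moves from about -175° in the form it leaves to 66° at the saddle point and to about 0° in the form it reaches. In the form it leaves the torsion angle O5-C6-N3-C1 is about -5°, at the saddle point -59°, in the form it reaches about 175°. At the transition state C1 and C2 straddle the carbonyl plane and lean toward O5.

Now take the moving bond itself. C6-N3 runs from 1.36 Å through 1.44 Å at the saddle point to 1.36 Å. On the axis at the transition state the forecaster named 1.45 Å, which is 0.01 Å too long. The total of the bond angles around N3 is 359° in the form it leaves, about 335° in the transition state and 360° in the form it reaches. Atom C6 also holds O5 and the methyl C4. C6-O5 goes from 1.22 Å through 1.20 Å at the saddle to 1.22 Å. C6-C4 passes from 1.51 Å in the form it leaves to 1.50 Å at the transition state and to 1.51 Å in the form it reaches.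

Gas-phase electronic energy is meant, measured from the first minimum.

The computation returns a barrier of 18.7 kcal/mol.

One starting conformer underlies the barrier.

The forecast of 17.5 kcal/mol for the barrier was 1.2 kcal/mol too low. End minus start is 0.2 kcal/mol, too little to call one the lower. The potential approximates ωB97M-V in def2-TZVPD. Atom N3 carries three carbons, C1, C2 and C6. Just one of the two ways over the top was computed.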